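As drawn, the groups around the reacting atoms are all on the board: `[CH3:1][OH:8].CC(=O)OC[C:9](C(F)(F)F)=[O:2]>>[CH2:1]=[O:8].CC(=O)OC[C@@H:9](C(F)(F)F)[OH:2]`. C9 bears the trifluoromethyl group and a methylene group, and that methylene bears the oxygen of the ester group. O2 sits on C9 as the carbonyl oxygen. In the other partner, C1 bears three hydrogens, H1 among them, and O8, and O8 bears H8. Reading the two sides against each other, two bonds form, H1-C9 and H8-O2, and two break, H1-C1 and O8-H8. C1-O8 rises to a double bond and C9-O2 drops to a single bond. As drawn, from left to right, this step is an uncatalysed transfer of two hydrogens from an alcohol to a carbonyl group.

From the structures alone, what should this cost? The forecaster reasoned that the trifluoromethyl group would pull electron density from C9 and make it a better acceptor of H1. It thought that the group would also destabilise the carbonyl against the alcohol. Methanol should be a poor hydride source, and formaldehyde should be a high-energy carbonyl. The forecaster concluded that the gain at the ketone would slightly outweigh the cost at methanol and that the step would be slightly downhill. For the barrier, the forecaster argued that the charges building up in the cyclic transfer would be only partly compensated. It expected the trifluoromethyl group to bring the barrier below that of a plain ketone, but it judged that the barrier would stay high with no catalyst present.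

Now we put energies on the board, and we agree on the convention: energies are given in electronic energy at ωB97M-V/def2-TZVP//B3LYP-D3(BJ)/def2-SVP in the gas phase, unless something else is named, and a barrier is counted from the separated molecules. The calculation arrives at a barrier in electronic energy above the separated molecules at ωB97M-V/def2-TZVP//B3LYP-D3(BJ)/def2-SVP in the gas phase that comes to 25.4 kcal/mol. On the height of this saddle point, the blind forecast of 36.0 kcal/mol for the barrier in electronic energy above the separated molecules at ωB97M-V/def2-TZVP//B3LYP-D3(BJ)/def2-SVP in the gas phase was 10.6 kcal/mol too high.

Let us move the zero. The two partners also form a complex, and we can count from that complex. This zero carries a barrier in electronic energy above the complex of the two partners at ωB97M-V/def2-TZVP//B3LYP-D3(BJ)/def2-SVP in the gas phase that comes to 29.9 kcal/mol. How far apart do the two zeros lie? Counted from the complex of the two partners the barrier in electronic energy at B3LYP-D3(BJ)/def2-SVP in the gas phase is 7.6 kcal/mol higher than counted from the separated molecules. The depth of the complex is no sharp number here: in a double-zeta basis close partners borrow each other's basis functions, and that lowers both the complex and the transition state by a few kcal/mol against the separated molecules.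

We turn now to the method, and we leave the zero where our convention put it. Keeping the structures of the saddle point and of the minima on both sides as B3LYP-D3(BJ)/def2-SVP gave them, the barrier in electronic energy above the separated molecules in the gas phase is 15.7 kcal/mol at B3LYP-D3(BJ)/def2-SVP, 23.9 kcal/mol at M06-2X/6-311+G(d,p), 22.7 kcal/mol at M06-2X/6-31G(d), 19.2 kcal/mol at ωB97X-D/def2-SVP and 25.4 kcal/mol at ωB97M-V/def2-TZVP. We can write each shift beside its method. Set against B3LYP-D3(BJ)/def2-SVP, ωB97X-D/def2-SVP//B3LYP-D3(BJ)/def2-SVP raises the barrier, counted from the separated molecules, by 3.5 kcal/mol, both in electronic energy in the gas phase. Next on the board, set against B3LYP-D3(BJ)/def2-SVP, M06-2X/6-31G(d)//B3LYP-D3(BJ)/def2-SVP raises the barrier, counted from the separated molecules, by 7.0 kcal/mol, both in electronic energy in the gas phase. For the remaining method, set against B3LYP-D3(BJ)/def2-SVP, M06-2X/6-311+G(d,p)//B3LYP-D3(BJ)/def2-SVP raises the barrier, counted from the separated molecules, by 8.2 kcal/mol, both in electronic energy in the gas phase.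

Where does the step lead? The step has a reaction energy in electronic energy between the minima at the two ends of the path at ωB97M-V/def2-TZVP//B3LYP-D3(BJ)/def2-SVP in the gas phase that comes to -5.9 kcal/mol. It also has a reaction energy in electronic energy between the minima at the two ends of the path at B3LYP-D3(BJ)/def2-SVP in the gas phase that comes to -6.2 kcal/mol. We add a reaction energy in electronic energy between the separate, relaxed molecules of the two sides at ωB97M-V/def2-TZVP//B3LYP-D3(BJ)/def2-SVP in the gas phase that comes to -5.1 kcal/mol. The blind forecast of -3.0 kcal/mol for the reaction energy in electronic energy between the separate, relaxed molecules of the two sides at ωB97M-V/def2-TZVP//B3LYP-D3(BJ)/def2-SVP in the gas phase was 2.1 kcal/mol too high.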